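The question: in the step `C/C(C1CCC1)=[C:2]1\[CH2:6][C:1](=O)[O:9]1>>CC(C1CCC1)=[C:2]=[O:9].O=[C:1]=[CH2:6]`, which bonds change, between which atoms, and what does the calculation give for the barrier?

The step drawn here, read from left to right, is a [2+2] cycloreversion of a 4-alkylidene beta-lactone to two ketenes.

In the reactant `C/C(=[C:2]1\[CH2:6][C:1](=O)[O:9]1)C1CCC1`, C2 carries an exocyclic double bond to a carbon that bears a methyl group and a cyclobutyl group. C2 is also bonded to the ring oxygen O9 and to C6. C6 is a methylene group, with two hydrogens, and links C2 to the carbonyl carbon C1. C1 carries the exocyclic carbonyl oxygen and is bonded to O9, which closes a four-membered ring. The products are the disubstituted ketene `CC(=[C:2]=[O:9])C1CCC1`, with the methyl and cyclobutyl groups on its terminal carbon, and the unsubstituted ketene `[CH2:6]=[C:1]=O`. Two bonds break: C6-C2 and C1-O9. O9-C2 rises to a double bond, and C2 becomes the central carbon of the disubstituted ketene, with O9 as its oxygen. C6-C1 rises to a double bond, and C1 becomes the central carbon of the unsubstituted ketene, with C6 as its methylene end.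

Nothing was optimised in a solvent model: the gas-phase geometries are kept, and the energy in such a model is computed on them as they are; every barrier is taken from the reactant at its lowest located minimum; the level is B3LYP-D3(BJ)/def2-SVP throughout, and the kind of energy is electronic.

This step has a barrier of 51.4 kcal/mol in the gas phase and one of 48.8 kcal/mol in a conductor-like polarizable continuum model of toluene; that makes a shift of -2.6 kcal/mol.

Among the steps counted for the class, 55 in all, the shift of the barrier has -2.5 kcal/mol as its median and -3.6 kcal/mol to -1.5 kcal/mol as the span of eight in ten; this step is one of the counted; it lies within that span.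

With a further step of the class in view, the estimate of the barrier in the conductor-like model of toluene is the value in the gas phase less 2.5 kcal/mol; that estimate has a margin of 1.1 kcal/mol, the span's greatest distance from the median; the margin is on the shift alone, not on how true the continuum model is.

On the present step 51.4 kcal/mol less 2.5 kcal/mol comes out at 48.9 kcal/mol; computed in the conductor-like model of toluene, the barrier is 48.8 kcal/mol; the two lie 0.1 kcal/mol apart, inside the margin; the barrier in the gas phase, left as it is, lies 2.6 kcal/mol from the value computed in the conductor-like model of toluene.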